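The ring in which the bonds change holds six atoms at the transition state and has the shape of a chair, and the reaction that passes through it is `C1CO[B:4]([CH2:6][CH:7]=[CH2:9])O1.C=C[CH:1]=[O:8]>>C=C[C@@H:1]([CH2:9][CH:7]=[CH2:6])[O:8][B:4]1OCCO1`. On the left of the arrow stand two molecules. The boron partner `[CH2:9]=[CH:7][CH2:6][B:4]1OCCO1` carries an allyl group: C6 is the methylene carbon bonded to B4, C7 the inner alkene carbon and C9 the terminal methylene carbon. B4 has three bonds as drawn, the other two to the oxygen atoms of a five-membered ring closed by two methylene carbons. The aldehyde `C=C[CH:1]=[O:8]` brings C1, the carbon doubly bonded to O8, and a vinyl group on C1 that stands unchanged on both sides of the arrow. Now read the product `[CH2:6]=[CH:7][CH2:9][C@H:1](C=C)[O:8][B:4]1OCCO1`. O8 is bonded to B4, and C1 is bonded to C9 and to no other carbon of the allyl group. The allyl group has therefore been turned end for end: the carbon that held boron is now the terminal alkene carbon, and the carbon that was terminal now holds the new carbon-carbon bond. Bond by bond, C9-C1 forms and B4-O8 forms, so two new bonds join the partners, while C6-B4 breaks. C9-C7 drops to a single bond, C7-C6 rises to a double bond and O8-C1 drops to a single bond. Going round the ring B4, C6, C7, C9, C1, O8, every bond changes, all in the same step. C1 ends with four different groups: a hydrogen atom, the vinyl group, the new allyl chain and O8. B4 ends with three oxygen atoms. How high is the barrier to this reorganisation?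

Energies are electronic, at B3LYP-D3(BJ)/def2-SVP; the barrier is counted from the complex of the two partners; each number in a solvent rests on single points at the gas-phase geometries and is set against the gas phase; 0.5 kcal/mol or less counts as about the same. The calculation finds a barrier of 8.4 kcal/mol in the gas phase. B4 keeps its two ring oxygen atoms on both sides of the arrow. The conductor-like model lowers the barrier by 0.7 kcal/mol in acetonitrile and lowers it by 0.4 kcal/mol in toluene: the second counts as about the same as in the gas phase. SMD lowers the barrier by 0.5 kcal/mol in acetonitrile and lowers it by 0.2 kcal/mol in toluene: both count as about the same as in the gas phase. Which of the two continuum models is used, the conductor-like one or SMD, moves the barrier by no more than 0.5 kcal/mol for either solvent. The charges are IAO charges. The labelled atoms are the six ring atoms B4, C6, C7, C9, C1 and O8 as drawn, and the bonds that change at them are C9-C1 and B4-O8, which form, C6-B4, which breaks, and C7-C6, C9-C7 and O8-C1, whose orders change. Signs aside, the labelled atoms bear 0.25 e less charge at the transition state than at the reactant end of the path. Of every 100 steps computed alike whose labelled atoms bear over 0.10 e less charge, signs aside, at the transition state, acetonitrile in the conductor-like model lowers the barrier in 31, leaves it about the same in 36 and raises it in 33: this step is one of the 31 with the lower barrier; in SMD acetonitrile leaves this step's barrier about the same.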